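Notes to self, one pair of reactions.

`C[Si-:5](C)[S@H+:1]CCc1ccc(Cl)cc1>>C[SiH:5](C)[S:1]CCc1ccc(Cl)cc1`

`C[Si-:5](C)[S@@H+:1]CCc1cc(F)cc(F)c1>>C[SiH:5](C)[S:1]CCc1cc(F)cc(F)c1`

The pair shown is made of two reactions of a single class: each time, from left to right as drawn, a shift of a hydrogen from sulfur to silicon in the Lewis adduct of a silylene with a single thiol molecule, the second half of the insertion into the S-H bond, computed in the gas phase.

Same in both, the 4-chlorophenyl member and the 3,5-difluorophenyl member: a silicon, Si5, carrying two methyl groups and joined to a sulfur, S1, with a two-carbon chain on S1 that ends in a substituted benzene ring. On the left-hand side of each reaction stands one molecule, the adduct. Si5 has a formal negative charge and three bonds, two to methyl carbons and one to S1; S1 has a formal positive charge and three bonds, to Si5, to the chain and to H1. On the right-hand side stands one neutral molecule, with both formal charges gone. Si5 has four bonds there, S1 two. The right-hand side has one bond that the left-hand side lacks: Si5-H1 forms. One bond is gone: S1-H1 breaks.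

The changed group is the aryl end of the chain. The 4-chlorophenyl member has one chlorine on its ring, para to the chain; the 3,5-difluorophenyl member has two fluorines, both meta to the chain. The group stands in the same place on both sides of each reaction, removed from the reacting atoms by the two methylene carbons of the chain, with the halogens out on the ring.

Both reaction energies are defined alike: the difference between the reactant and the product, each at its lowest located minimum, with the left-hand side subtracted; the structures of reactants and products were optimised once, in the gas phase, and both media use them; the level B3LYP-D3(BJ)/def2-SVP and electronic energy are common to the four reaction energies; lower means further towards the negative; at 1.0 kcal/mol or less apart, two reaction energies are too close to call.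

Taken in the gas phase, the reaction energy is -53.7 kcal/mol in the 4-chlorophenyl member's case and -54.7 kcal/mol in the 3,5-difluorophenyl member's; with a difference of 1.0 kcal/mol no lower member is named.

For the reaction energy in a conductor-like polarizable continuum model of acetonitrile the calculation returns -50.5 kcal/mol for the 4-chlorophenyl member and -51.7 kcal/mol for the 3,5-difluorophenyl member: the 3,5-difluorophenyl member is lower in reaction energy by 1.2 kcal/mol.

The 3,5-difluorophenyl member's reaction energy less the 4-chlorophenyl member's equals the energy of an exchange on paper, in which the 3,5-difluorophenyl member's reaction runs forwards and the 4-chlorophenyl member's backwards.

The shifts from the gas phase to the conductor-like model of acetonitrile are +3.2 kcal/mol (the 4-chlorophenyl member) and +3.0 kcal/mol (the 3,5-difluorophenyl member); that takes the difference from -1.0 kcal/mol to -1.2 kcal/mol: a change of 0.2 kcal/mol.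

In this class, where 123 pairs of 117 reactions are counted, by size, reaction energies shift by 4.3 kcal/mol in the median and differences change by 0.5 kcal/mol; eight in ten differences change by no more than 0.9 kcal/mol; a lower member is named in the gas phase in 60 pairs; in the conductor-like model of acetonitrile that member stays lower in 38, gives way in none, and the call is too close in 22; this pair was itself counted for the class.

If a pair is a new one of this class, the difference in the gas phase serves as the estimate in the conductor-like model of acetonitrile, to within 0.9 kcal/mol eight times out of ten; in 38 of the 60 ranked pairs the lower member stays the same; single reaction energies are shifted at least twice as much, 4.3 kcal/mol against 0.5 kcal/mol in the median; the counts compare one setting with the other and give no verdict on the continuum model.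

Carried over unchanged, this pair's difference would be off by 0.2 kcal/mol, within the 0.9 kcal/mol allowed; the call is too close in the gas phase; in the conductor-like model of acetonitrile the lower reaction energy belongs to the 3,5-difluorophenyl member.

How often such an estimate holds was counted on some computed cases of the class; for further cases it may hold less often.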